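`Clc1ccc([C:7]([CH:10]=[C:2]=[O:8])=[O:5])cc1.C1C[C:9](=[O:1])C1`

As drawn, each acyl ketene carries its aryl group on C7, the carbonyl carbon that bears O5 and C10. C10 is bonded to the ketene carbon C2, which carries O8. The acyl ketene is `[O:8]=[C:2]=[CH:10][C:7](=[O:5])c1ccc(Cl)cc1` in the 4-chlorophenyl member and `[O:8]=[C:2]=[CH:10][C:7](=[O:5])c1ccccc1F` in the 2-fluorophenyl member. The partner in both is cyclobutanone, `[O:1]=[C:9]1CCC1`, with O1 on its carbonyl carbon C9. Two bonds form, O5-C9 and C2-O1. Across the step, O5-C7 drops to a single bond, C9-O1 drops to a single bond, C2-C10 drops to a single bond and C7-C10 rises to a double bond. The 4-chlorophenyl product is `O=C1C=C(c2ccc(Cl)cc2)OC2(CCC2)O1` and the 2-fluorophenyl product is `O=C1C=C(c2ccccc2F)OC2(CCC2)O1`, each with a six-membered ring spiro-joined to a four-membered ring.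

The change itself lies on the aryl ring. In one member a chlorine stands para to the ring carbon bonded to C7, and in the other a fluorine stands ortho to it. C7 forms no new bond itself, yet it is bonded to O5, one end of O5-C9.

The forecaster pictured electrons flowing from O1 into the ketene carbon C2. The forecaster reasoned that anything draining electron density from the chain between O5 and C2 should lower the barrier. It reasoned that a para chlorine would activate C7 mildly. The forecaster argued that an ortho fluorine should pull harder from a shorter distance. The forecaster thought that an ortho group would twist the ring slightly and weaken its donation into the carbonyl. The forecaster concluded that the 2-fluorophenyl member would have the lower barrier, and it guessed a definite size for the gap.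

Throughout, energies are given in electronic energy at ωB97M-V/def2-TZVP//B3LYP-D3(BJ)/def2-SVP in the gas phase, unless something else is named, and a barrier is counted from the separated molecules. The blind forecast that the 2-fluorophenyl member would have the lower barrier does not hold: the barrier in electronic energy above the separated molecules at ωB97M-V/def2-TZVP//B3LYP-D3(BJ)/def2-SVP in the gas phase for the 2-fluorophenyl member, 3.8 kcal/mol, is higher than that for the 4-chlorophenyl member, 2.5 kcal/mol. On the size of the gap, the blind forecast of 1.2 kcal/mol for the gap by which the 2-fluorophenyl member would lie below the other, both barriers taken in electronic energy above the separated molecules at ωB97M-V/def2-TZVP//B3LYP-D3(BJ)/def2-SVP in the gas phase, came out 2.5 kcal/mol too large. Stated as a difference, the barrier in electronic energy above the separated molecules at ωB97M-V/def2-TZVP//B3LYP-D3(BJ)/def2-SVP in the gas phase of the 2-fluorophenyl member lies 1.3 kcal/mol above that of the 4-chlorophenyl member.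

Each member's transition state can now be examined bond by bond. The inquiry starts at O5, the atom bonded to C7, and goes on to C2 at the other end of the chain. O5-C9 at the transition state of the 4-chlorophenyl member, 2.24 Å, is longer than C2-O1, 1.92 Å. The other member's optimised structure has its own pair: C2-O1 at the transition state of the 2-fluorophenyl member, 1.91 Å, is shorter than O5-C9, 2.22 Å. How far each bond has changed is a question of bond order, and the bond orders are of Wiberg's kind, in the IAO basis, at B3LYP-D3(BJ)/def2-SVP. The two members are about the same in the O5-C9 distance, the C2-O1 distance, the share of its change in bond order that O5-C9 has made and the share of its change in bond order that C2-O1 has made, all at the transition state. As to the place of the saddle point along the path, the transition state is early in both members.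

The step ends at the spiro products, and the reaction energy in electronic energy between the separate, relaxed molecules of the two sides at ωB97M-V/def2-TZVP//B3LYP-D3(BJ)/def2-SVP in the gas phase for the 4-chlorophenyl member, -29.3 kcal/mol, and that for the 2-fluorophenyl member, -28.7 kcal/mol, are about the same. The barriers also have a second pair of values: the barrier in electronic energy above the separated molecules at B3LYP-D3(BJ)/def2-SVP in the gas phase for the 4-chlorophenyl member, -2.9 kcal/mol, is lower than that for the 2-fluorophenyl member, -1.6 kcal/mol.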